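Look first at what sits on the reacting atoms, as drawn. The nitrone `C/[N+:1]([O-:3])=[CH:4]/c1ccccc1F` carries a methyl group on N1 and a phenyl ring with one ortho fluorine on C4, and O3 is bonded to N1 alone. N1 bears a formal positive charge and O3 a formal negative one. The alkyne `FC(F)C[C:9]#[CH:5]` has a hydrogen on its terminal carbon C5 and a difluoroethyl group on C9.

What can these two molecules do? C4 and O3 are the two ends of the nitrone that take new bonds, and each alkyne carbon can go to either end. That gives you a fork. On the substituted carbon at carbon path, C4-C9 and O3-C5 form: `C/[N+:1]([O-:3])=[CH:4]/c1ccccc1F.FC(F)C[C:9]#[CH:5]>>C[N:1]1[O:3][CH:5]=[C:9](CC(F)F)[C@H:4]1c1ccccc1F`. On the substituted carbon at oxygen path, C4-C5 and O3-C9 form: `C/[N+:1]([O-:3])=[CH:4]/c1ccccc1F.FC(F)C[C:9]#[CH:5]>>C[N:1]1[O:3][C:9](CC(F)F)=[CH:5][C@@H:4]1c1ccccc1F`. Either way C4-N1 drops to a single bond, C5-C9 drops from a triple to a double bond, and a ring of five atoms closes. You can state the whole difference in one line: which alkyne carbon, the one with the difluoroethyl group or the bare one, ends up bonded to C4, the carbon with the aryl ring.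

What would you expect from the structures alone? The forecaster reasoned that the difluoroethyl group would stay clear of the aryl ring if C9 bonded to O3 and the bare C5 to C4. It thought that the alkyne would have its largest filled-orbital coefficient on C5. The forecaster argued that the empty orbital of the nitrone would be largest on C4, and that C4-C5 should be the carbon-carbon bond to form. It judged that the difluoroethyl group would pull too weakly through its methylene spacer to reverse this polarization. The forecaster expected that the substituted carbon at oxygen path would have the lower barrier. It also guessed a size for the gap between the two barriers.

For everything that comes next, energies are given in electronic energy at ωB97M-V/def2-TZVP//B3LYP-D3(BJ)/def2-SVP in the gas phase and a barrier is counted from the separated molecules, unless something else is named. On the order of the two paths, the blind forecast that the substituted carbon at oxygen path would have the lower barrier holds: the barrier in electronic energy above the separated molecules at ωB97M-V/def2-TZVP//B3LYP-D3(BJ)/def2-SVP in the gas phase on the substituted carbon at carbon path, 14.7 kcal/mol, is higher than that on the substituted carbon at oxygen path, 12.9 kcal/mol. The blind forecast of 2.5 kcal/mol for the gap by which the substituted carbon at oxygen path would lie below the other, both barriers taken in electronic energy above the separated molecules at ωB97M-V/def2-TZVP//B3LYP-D3(BJ)/def2-SVP in the gas phase, came out 0.7 kcal/mol too large, which counts as a hit. Stated as a gap between the two saddle points, the barrier in electronic energy above the separated molecules at ωB97M-V/def2-TZVP//B3LYP-D3(BJ)/def2-SVP in the gas phase of the substituted carbon at carbon path lies 1.8 kcal/mol above that of the substituted carbon at oxygen path. The substituted carbon at oxygen path is favoured over the substituted carbon at carbon path, of the paths computed. A second pair of barriers sits beside these: the barrier in electronic energy above the separated molecules at B3LYP-D3(BJ)/def2-SVP in the gas phase on the substituted carbon at oxygen path, 8.5 kcal/mol, and that on the substituted carbon at carbon path, 9.2 kcal/mol, are about the same. Now turn to the two products, `CN1OC=C(CC(F)F)[C@H]1c1ccccc1F` and `CN1OC(CC(F)F)=C[C@@H]1c1ccccc1F`: the reaction energy in electronic energy between the separate, relaxed molecules of the two sides at ωB97M-V/def2-TZVP//B3LYP-D3(BJ)/def2-SVP in the gas phase on the substituted carbon at carbon path, -47.4 kcal/mol, is higher than that on the substituted carbon at oxygen path, -49.7 kcal/mol.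

What do the transition states look like? Here charges are IAO charges and bond orders are Wiberg bond orders in the IAO basis, at B3LYP-D3(BJ)/def2-SVP. The transition state is early in both paths, and in each one the reacting atoms form a ring of five atoms. How far have the new bonds come? C4-C9 stands at 34% of its change in bond order at the transition state of the substituted carbon at carbon path, and O3-C5 stands at 34% of its change in bond order. O3-C5 and C4-C9 are about equally far along at the transition state of the substituted carbon at carbon path. Across the fork, C4-C5 stands at 36% of its change in bond order at the transition state of the substituted carbon at oxygen path, and O3-C9 stands at 30% of its change in bond order.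

Where does the charge sit? Start at the carbon end of the nitrone: the charge on C4 at the transition state of the substituted carbon at oxygen path, -0.02 e, and that at the transition state of the substituted carbon at carbon path, -0.04 e, are about the same. Move to the alkyne ends, and one transition state shows C9 with a charge of -0.10 e at the transition state of the substituted carbon at carbon path and C5 with a charge of -0.14 e. Its rival shows C9 with a charge of 0.03 e at the transition state of the substituted carbon at oxygen path and C5 with a charge of -0.26 e. Finally, take the oxygen end: the charge on O3 at the transition state of the substituted carbon at carbon path, -0.41 e, is more positive than that at the transition state of the substituted carbon at oxygen path, -0.46 e. Does the charge on O3 go along with the barrier in this pair?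

In this pair the lower barrier in electronic energy above the separated molecules at ωB97M-V/def2-TZVP//B3LYP-D3(BJ)/def2-SVP in the gas phase goes with the more negative charge on O3 at the transition state.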